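Which bonds are made in `c1cc([C@:11]23[CH:3]=[CH:2][C@H:4]([CH:10]=[CH:6]2)[CH2:5][CH2:1]3)ccn1>>c1cc(-[c:11]2[cH:3][cH:2][cH:4][cH:10][cH:6]2)ccn1.[CH2:5]=[CH2:1]`, given that C11-C1 and C4-C5 have to break?

The step drawn here, read from left to right, is a retro-Diels-Alder loss of an alkene from a bicyclooctadiene to an arene.

Let us take it patiently, from the drawing. No new bond joins two atoms that are unconnected on the left. The reactant, `c1cc([C@:11]23[CH:3]=[CH:2][C@H:4]([CH:10]=[CH:6]2)[CH2:5][CH2:1]3)ccn1`, is a bicyclic skeleton with C11 and C4 as its bridgeheads. Three two-carbon bridges link them: C3-C2 and C10-C6, each drawn double, and C5-C1, drawn single. C11 carries no hydrogen; its substituent is a pyridine ring, attached through the ring carbon opposite the nitrogen. C4 carries one hydrogen, as do C3, C2, C10 and C6, while C5 and C1 carry two each.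

On the right stand two molecules. C5 and C1 make up ethene, `[CH2:5]=[CH2:1]`, in which C5-C1 rises to a double bond. The other product, `[cH:4]1[cH:2][cH:3][c:11](-c2ccncc2)[cH:6][cH:10]1`, is a phenylpyridine: C11, C3, C2, C4, C10 and C6 form its benzene ring, with C11 as the atom bonded to the pyridine ring. C11-C3, C11-C6, C2-C4 and C4-C10, single on the left, gain double-bond character in that ring. C3-C2 and C10-C6, double on the left, are bonds of the same benzene ring on the right.

The energies are electronic, in the gas phase; by reaction energy is meant the difference between the separate, relaxed molecules of the two sides; the two levels differ in how the energy is computed, not in the structures: the geometries are those of B3LYP-D3(BJ)/def2-SVP.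

This step's reaction energy is -15.4 kcal/mol at B3LYP/def2-SVP and -7.0 kcal/mol at B3LYP-D3(BJ)/def2-SVP, a shift of +8.4 kcal/mol.

Within the class, over 149 counted steps, the median shift is +8.0 kcal/mol and eight of ten fall between +7.2 kcal/mol and +9.4 kcal/mol; this step, one of those counted, lies inside that span.

Given a further step of the class, the class's rule gives that step's reaction energy at B3LYP-D3(BJ)/def2-SVP as the one at B3LYP/def2-SVP plus 8.0 kcal/mol; 1.4 kcal/mol is the margin, that span's farthest reach from its median; the margin tells how well the one level can stand in for the other in this class, not how accurate either is.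

Worked on this step, -15.4 kcal/mol plus 8.0 kcal/mol makes -7.4 kcal/mol; the value computed at B3LYP-D3(BJ)/def2-SVP is -7.0 kcal/mol, a gap of 0.4 kcal/mol, inside the margin.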